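The forecaster could see the structures, the bonds that change, the level and the medium, while it could see none of the calculation's numbers. The step as drawn runs thus: `C1CC[S:2]CC1.C[S+:8](C)[CH3:3]>>C1CC[S+:2]([CH3:3])CC1.C[S:8]C`.

As drawn, from left to right, this step is a bimolecular transfer of an alkyl group from an onium salt to a sulfide.

Partner A is `C1CC[S:2]CC1`, which bears S2, and partner B is `C[S+:8](C)[CH3:3]`, which bears C3 and S8.

Partner A is a ring of six atoms, five carbons and one sulfur, and that sulfur carries no formal charge. S2 is its sulfur. Partner B has three methyl groups on a sulfur with a positive formal charge. That sulfur is S8, and C3 is the carbon of one of its methyl groups. Across the arrow S2-C3 forms and C3-S8 breaks. The positive charge then stands on S2 in the ring, and S8 leaves in a neutral sulfide with two methyl groups. What does the passage of C3 from one sulfur to the other look like, and what does it cost?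

The forecaster reasoned that the incoming and the departing group were both dialkyl sulfides. It reasoned that so nearly symmetric an exchange should place the transition state close to the midpoint. Each sulfur-carbon partial bond should be stretched well beyond a normal sulfur-methyl bond. The forecaster judged the ring sulfide to be the marginally stronger donor. It expected S2-C3 to be a touch longer than C3-S8 at the saddle. In the forecaster's view that difference would be small; the transition state would be central.

The barrier was a separate matter. The forecaster reasoned that the charge would be spread over two soft sulfur atoms and that no strong bonds would be broken net. It argued that the methyl carbon would still have to pass through a pentacoordinate geometry. It also expected desolvation of the charged partner to cost something. The forecaster concluded that these considerations would fix one height for the barrier above the complex of the two partners.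

How long are the two bonds at the saddle point? Start with the bond that breaks. The drawn structure has C3 bonded to S8, and the optimised geometry gives a C3-S8 distance of 1.81 Å at the reactant end of the path. The saddle point has a C3-S8 distance of 2.38 Å at the transition state.

The forecast of 2.32 Å for C3-S8 is 0.06 Å shorter than the calculated value and counts as a hit.

Now the bond that forms. On the product side C3 is bonded to S2, with an S2-C3 distance of 1.81 Å at the product end of the path. The saddle point has an S2-C3 distance of 2.39 Å at the transition state.

The forecast of 2.38 Å for S2-C3 is 0.01 Å shorter than the calculated value and counts as a hit. S2-C3 at the transition state, 2.39 Å, and C3-S8, 2.38 Å, are about the same. Along the path the bonds change in one stage.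

Lengths alone leave open how much bonding remains, and the next question is therefore how far each bond has come. The charges are IAO charges and the bond orders are of Wiberg's kind, in the IAO basis, at B3LYP-D3(BJ)/ma-def2-SVP (with p functions on hydrogen). The saddle point carries an S2-C3 bond order of 0.46 at the transition state beside a C3-S8 bond order of 0.45. S2-C3 has made 45% of its change in bond order, and C3-S8 has made 55% of its change in bond order. The two forming and breaking bonds have made 50% of their change in bond order on average. The blind forecast that the transition state would be central holds: the saddle point is central.

Where does the charge stand at that point? For S2 the path opens with a charge of 0.01 e on S2 at the reactant end of the path and passes through a charge of 0.28 e on S2 at the transition state. The same two points give a charge of 0.76 e on S8 at the reactant end of the path and a charge of 0.33 e on S8 at the transition state. For the transferred carbon they give a charge of -0.49 e on C3 at the reactant end of the path and a charge of -0.34 e on C3 at the transition state. Over the whole of each molecule, partner A has given up 0.39 e of charge at the transition state, and partner B has taken up 0.39 e of charge at the transition state.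

What remains is the energy. What follows is electronic energy at ωB97M-V/def2-TZVP on geometries from B3LYP-D3(BJ)/ma-def2-SVP (with p functions on hydrogen) in a conductor-like polarizable continuum model of acetonitrile, with each barrier counted from the complex of the two partners, wherever nothing else is named; the geometries were optimised in that medium too. Between the two ends of the path the calculation has a reaction energy of -0.3 kcal/mol in electronic energy between the minima at the two ends of the path at ωB97M-V/def2-TZVP//B3LYP-D3(BJ)/ma-def2-SVP (with p functions on hydrogen) in a conductor-like polarizable continuum model of acetonitrile.

At the transition state each partner is pulled out of its own shape, and the two distorted partners then interact. The 0.5 kcal/mol of electronic energy to distort partner A, the 31.0 kcal/mol of electronic energy to distort partner B and the electronic interaction energy of -13.5 kcal/mol between them add up to the barrier of 18.0 kcal/mol in electronic energy above the separated molecules at B3LYP-D3(BJ)/ma-def2-SVP (with p functions on hydrogen) in a conductor-like polarizable continuum model of acetonitrile. The electronic distortion energy of partner B at B3LYP-D3(BJ)/ma-def2-SVP (with p functions on hydrogen) in a conductor-like polarizable continuum model of acetonitrile, 31.0 kcal/mol, is larger than that of partner A, 0.5 kcal/mol.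

The step's own barrier is the last height to settle, and the calculation arrives at a barrier that comes to 28.9 kcal/mol in electronic energy above the complex of the two partners at ωB97M-V/def2-TZVP//B3LYP-D3(BJ)/ma-def2-SVP (with p functions on hydrogen) in a conductor-like polarizable continuum model of acetonitrile. The blind forecast of 22.0 kcal/mol for the barrier in electronic energy above the complex of the two partners at ωB97M-V/def2-TZVP//B3LYP-D3(BJ)/ma-def2-SVP (with p functions on hydrogen) in a conductor-like polarizable continuum model of acetonitrile lies 6.9 kcal/mol under the calculated value.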